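Two bonds have to break in `C[C@H:6]1[CH:1]=[C:2](C(F)F)[CH2:5][N:3]=[N:7]1>>C/[CH:6]=[CH:1]/[C:2](C(F)F)=[CH2:5].[N:3]#[N:7]`: C6-N7 and C5-N3. As drawn, from left to right, this step is a retro-Diels-Alder loss of dinitrogen from a 3,6-dihydropyridazine to a diene. The starting molecule, `C[C@H:6]1[CH:1]=[C:2](C(F)F)[CH2:5][N:3]=[N:7]1`, is a single ring of six atoms, four carbons and two nitrogens, with one double bond between N3 and N7 and another between C1 and C2. Cutting C6-N7 and C5-N3 opens that ring at two places and splits it into two molecules. One is dinitrogen, `[N:3]#[N:7]`, made of N3 and N7, and here N3-N7 rises to a triple bond. The other is the open-chain diene `[CH2:5]=[C:2](/[CH:1]=[CH:6]/C)C(F)F`, which holds the four carbons of the ring. No bond joins two atoms that were unconnected in the starting molecule; the new bonding comes from changes along the existing links. C6-C1 rises to a double bond, C2-C5 rises to a double bond, and C1-C2 drops to a single bond. C6 carries a methyl group and a hydrogen and is drawn as a stereocentre on the reactant side. On the product side that stereocentre is gone, and the new C6-C1 double bond is drawn trans. C5 starts as a ring methylene and ends as the methylene end of the diene. C2 carries the difluoromethyl group. The class is one in which one molecule becomes two; a reaction energy here is the product side's energy less the reactant side's, taken between the separate, relaxed molecules of the two sides; everything here is at B3LYP-D3(BJ)/def2-SVP in the gas phase, the geometries and harmonic frequencies too. For this step the calculation gives a reaction energy of -31.0 kcal/mol in electronic energy and of -35.0 kcal/mol with zero-point energy: its correction is -4.0 kcal/mol. Zero-point energy is what vibrations hold even at absolute zero; one molecule ends as two, so some vibrations have turned into free motion, and the product side holds less zero-point energy. Taking every class together, over 8,144 computed steps in which one molecule becomes two, none larger than 24 non-hydrogen atoms, the corrections have their median at -3.8 kcal/mol; -5.0 kcal/mol to -2.4 kcal/mol holds four in five; a step of an unknown class can go by this: take 3.8 kcal/mol off its electronic reaction energy, give or take 1.4 kcal/mol. -4.0 kcal/mol is the median correction of 345 counted steps of this one class; four in five of them lie from -4.3 kcal/mol to -3.7 kcal/mol; the step told here stands inside that range. The class's rule gives a further step's reaction energy with zero-point energy as its electronic reaction energy less 4.0 kcal/mol, give or take 0.3 kcal/mol, that range's farthest reach from its median; neither margin says how accurate a reaction energy is at this level: each measures the spread of the correction. On this step, by the count of molecules alone, -31.0 kcal/mol less 3.8 kcal/mol gives -34.8 kcal/mol, 0.2 kcal/mol from the computed -35.0 kcal/mol: inside the count's margin of 1.4 kcal/mol. The class's rule on this step: -31.0 kcal/mol less 4.0 kcal/mol gives -35.0 kcal/mol, which is the computed value to the tenth; on this step the class's rule is the closer of the two.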